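The first reaction of this case is `C[C:13](=O)[OH:11].N[C:9](O)=[CH2:1]>>C[C:13](=O)[CH2:1][C:9](N)(O)[OH:11]`, and the second reaction is `O[C:4](O)=[O:5].O[C:2]1([OH:8])C[CH2:7]1>>O[C:4](O)([OH:5])[CH2:7]C[C:2](O)=[O:8]`. Between acetic acid adding across the double bond of an amino enol and carbonic acid opening a cyclopropane diol, which has the higher barrier, and how does the gap between the two move on the way from electronic energy to free energy?

Acetic acid, `C[C:13](=O)[OH:11]`, bears a carboxyl group. Its carbonyl carbon C13 carries a methyl group, the carbonyl oxygen and the hydroxyl oxygen O11. The amino enol, `N[C:9](O)=[CH2:1]`, has two carbons: C9 holds an amino group and a hydroxyl group and stands in a double bond to the methylene end C1. The product is `C[C:13](=O)[CH2:1][C:9](N)(O)[OH:11]`. Reading along its chain, C13 has its methyl group and its carbonyl oxygen and is bound to C1, and C1 is bound to C9, which holds the amino group, its own hydroxyl group and O11. C13-C1 forms and O11-C9 forms, and C13-O11 breaks. C9-C1 drops to a single bond. The hydroxyl group of O11 has changed carbons, and it carries its hydrogen along. The hydrogens of this drawing sit on the methyl carbon, the hydroxyl oxygens, the amino nitrogen and the methylene end, and every bond to hydrogen stays in place. What was a carboxyl group is now a ketone, and what was an enol carbon now bears a nitrogen and two oxygens. At the saddle point the reacting atoms form a ring of four atoms: C13, C1, C9 and O11.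

In the second reaction carbonic acid, `O[C:4](O)=[O:5]`, has the central carbon C4 with two hydroxyl groups and the carbonyl oxygen O5. The diol, `O[C:2]1([OH:8])C[CH2:7]1`, is a cyclopropane: its ring counts three carbons, C2, C7 and an unlabelled methylene carbon between them. C2 bears two hydroxyl groups, one of them O8 with its hydrogen H8, and C7 is a ring methylene. The hydrogens of this drawing sit on the hydroxyl oxygens and the ring methylene carbons. The product is `O[C:4](O)([OH:5])[CH2:7]C[C:2](O)=[O:8]`, an open chain of four carbons. At one end stands C2 in a carboxyl group with O8 as its carbonyl oxygen; at the other stands C4, bound to C7 and bearing three hydroxyl groups, one of them O5 with the former H8. C4-C7 forms and C7-C2 breaks, which opens the ring. O8-H8 breaks and O5-H8 forms: H8 passes from the diol to the oxygen that was the carbonyl oxygen of carbonic acid. C2-O8 rises to a double bond, and C4-O5 drops to a single bond. The reacting atoms form a ring of six atoms at the saddle point: C4, O5, H8, O8, C2 and C7.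

Set beside each other, the two drawings have features in common. Each builds a new carbon-carbon bond from the central carbon of an acid to a methylene carbon, and each ends with a carbon that bears three bonds to heteroatoms and a carbonyl group elsewhere in the chain. They part in much else. In the first reaction the acid's carbon keeps its carbonyl group; in the second reaction the acid's carbonyl oxygen becomes a hydroxyl oxygen. The first reaction holds nitrogen and no ring, and the second reaction holds a ring and no nitrogen. In the first reaction an oxygen changes carbons; in the second reaction a ring bond between carbons is broken and a hydrogen changes oxygens. The drawings record what differs between the two sides of each arrow, and they say nothing on the sequence of the changes.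

Of the contrasts in the drawings, one carries the discussion: in the second reaction a hydrogen is among the atoms whose bonds form or break, in the first reaction none is; both start from two molecules and end as one; the two are paired because their electronic barriers lie within 5.0 kcal/mol, their heavy atoms within three, they share no molecule and are not of one class.

The level is ωB97M-V/def2-TZVP on geometries from B3LYP-D3(BJ)/def2-SVP in the gas phase throughout; each barrier is counted from the separated molecules. Zero-point and thermal terms come from a frequency calculation at B3LYP-D3(BJ)/def2-SVP, at 298.15 K. The barrier of the first reaction, kind by kind, in kcal/mol: 40.2 (electronic energy), 41.2 (with zero-point energy), 40.3 (enthalpy), 54.4 (free energy, harmonic, 1 atm), 52.5 (free energy, low modes after Grimme, 1 M). From electronic energy to free energy, the second reaction's barrier in kcal/mol reads 38.5 (electronic energy), 36.6 (zero-point energy added), 36.0 (enthalpy), 48.6 (free energy, harmonic, 1 atm), 46.8 (free energy, low modes after Grimme, 1 M). Moving the standard state from 1 atm to 1 M lowers both free-energy barriers by 1.9 kcal/mol at 298.15 K (RT ln 24.46): in each reaction two molecules become one saddle point. Apart from the standard state, the last step moves the first reaction's barrier by 0.0 and the second's by +0.1 kcal/mol: the low modes' treatment after Grimme.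

In electronic energy the first reaction's barrier is the higher by 1.7 kcal/mol, in free energy (low modes after Grimme, 1 M) by 5.7 kcal/mol: the gap has grown by 4.0 kcal/mol. Step by step, the first reaction's barrier less the second's changes by +2.9 with zero-point energy, by -0.3 on the way to enthalpy, by +1.5 on the way to free energy and by -0.1 kcal/mol in the last step; a plus raises the first reaction's barrier against the second's. No other step moves the gap as far as zero-point energy does; among pairs of this kind (a hydrogen at the changing bonds in one reaction alone; both from two molecules to one) chosen as this one is, computed alike, in which one step leads at all, it is that step in 57 of every 100. Adding zero-point energy moves the second reaction's barrier by -1.9 and the first reaction's by +1.0 kcal/mol: the second reaction's step is the lower.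

In the drawing of the second reaction, O8-H8 is the hydroxyl bond on the ring carbon C2 that breaks, and its hydrogen goes over to O5 of carbonic acid. Counted off the drawings, the first reaction has nine bonds to hydrogen at its start and the second eight. Above 2,500 cm-1 the first reaction has nine modes in the two separate molecules and nine at the saddle point, the second eight and seven; in both the first count equals the number of bonds to hydrogen atoms; O8-H8, the one bond to hydrogen that breaks in the second reaction, stands beside one such mode that is missing at its saddle point; the first reaction has no bond to hydrogen that breaks and keeps every such mode. The first reaction's zero-point step has -0.4 from the modes above 2,500 cm-1 and +1.4 kcal/mol from all other modes together, the second's -6.0 and +4.1 kcal/mol: the part of the modes above 2,500 cm-1 is the lower in the second reaction. As in 67 of 100 pairs of this kind, the reaction with a hydrogen among the atoms whose bonds form or break has the lower zero-point step; this share is counted over all pairs of the kind, and asks only which zero-point step is the lower. Stretches of bonds to hydrogen make up the modes above 2,500 cm-1; the second reaction's saddle point has one such stretch fewer than the two separate molecules, that of the bond to hydrogen that breaks, and that stretch's zero-point energy comes off the barrier; all other modes together close again 2.7 kcal/mol of the gap of 5.6 kcal/mol that the modes above 2,500 cm-1 put between the two zero-point steps.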